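We write the step on the board, `COC(=O)C[C:8]#[C:6][CH2:2][O:3][C:5](C)=[CH2:9]>>COC(=O)C[C:8]([CH2:9][C:5](C)=[O:3])=[C:6]=[CH2:2]`, and begin with the bonds it has to make and break: C9-C8 forms and O3-C2 breaks. Let us read the left side atom by atom. C8 and C6 are the two carbons of the triple bond, and C8 carries the arm with the ester group. C6 is joined to the methylene C2, C2 to O3 and O3 to C5, and C5 holds a methyl group and a double bond to the methylene end C9. That chain runs from C8 to C9, the two atoms of the new bond. On the right side, C5-O3 rises to a double bond, C9-C5 drops to a single bond and C2-C6 rises to a double bond. C6-C8, drawn triple on the left, is drawn double on the right.

As drawn, from left to right, this step is a propargyl Claisen-type [3,3]-sigmatropic rearrangement to an allene.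

We have the saddle point and the minima on both sides from B3LYP-D3(BJ)/def2-SVP, and at the saddle point the reacting atoms form a ring of six atoms. Every other level here is a single point on those geometries. How high is the barrier at each of the three levels? What is the reaction energy at each? And how far does each barrier lie from the one at the level of the geometry?

Unless something else is named, an energy here is an electronic energy at B3LYP-D3(BJ)/def2-SVP in the gas phase and a barrier is counted from the reactant at its lowest located minimum. The climb from the reactant to the saddle point comes to a 25.3 kcal/mol barrier in electronic energy above the reactant at its lowest located minimum at B3LYP-D3(BJ)/def2-SVP in the gas phase. Now we change the level and keep the structures, and the board carries a 31.8 kcal/mol barrier in electronic energy above the reactant at its lowest located minimum at M06-2X/def2-TZVP//B3LYP-D3(BJ)/def2-SVP in the gas phase. For the third level we write down a 26.3 kcal/mol barrier in electronic energy above the reactant at its lowest located minimum at PBE0-D3(BJ)/def2-SVP//B3LYP-D3(BJ)/def2-SVP in the gas phase.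

Now we turn to the other end of the path, where the ketone and the allene stand. The step as a whole comes to a -28.0 kcal/mol reaction energy in electronic energy between the reactant and the product, each at its lowest located minimum at B3LYP-D3(BJ)/def2-SVP in the gas phase. In the next line on the board we have a -22.6 kcal/mol reaction energy in electronic energy between the reactant and the product, each at its lowest located minimum at M06-2X/def2-TZVP//B3LYP-D3(BJ)/def2-SVP in the gas phase. The third line carries a -28.2 kcal/mol reaction energy in electronic energy between the reactant and the product, each at its lowest located minimum at PBE0-D3(BJ)/def2-SVP//B3LYP-D3(BJ)/def2-SVP in the gas phase.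

That leaves the distance between the barriers, and we take the levels in the same order. Set against B3LYP-D3(BJ)/def2-SVP, M06-2X/def2-TZVP//B3LYP-D3(BJ)/def2-SVP raises the barrier, counted from the reactant at its lowest located minimum, by 6.5 kcal/mol; both barriers are in electronic energy in the gas phase. We move down to the third line. Set against B3LYP-D3(BJ)/def2-SVP, PBE0-D3(BJ)/def2-SVP//B3LYP-D3(BJ)/def2-SVP moves the barrier, counted from the reactant at its lowest located minimum, by 1.0 kcal/mol: the two values count as about the same; both barriers are in electronic energy in the gas phase.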